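Let's start with the step as drawn: `Fc1cc(F)cc([C:1]([CH:3]=[C:7]=[O:2])=[O:6])c1.C[C:9](C(F)(F)F)=[O:8]>>C[C@@:9]1(C(F)(F)F)[O:6][C:1](c2cc(F)cc(F)c2)=[CH:3][C:7](=[O:2])[O:8]1`.

As drawn, from left to right, this step is a [4+2] cycloaddition of an alpha-oxoketene with a carbonyl compound to a 1,3-dioxin-4-one.

Which bonds do you have to make? Two: O6-C9 and C7-O8 are new on the product side. And which bonds have to go? As drawn, no atom is cut away from its partner completely. O6-C1 drops to a single bond, C3-C7 drops to a single bond, and C9-O8 drops to a single bond, while C1-C3 rises to a double bond.

Now, who are the players? On the left you have the alpha-oxoketene `[O:2]=[C:7]=[CH:3][C:1](=[O:6])c1cc(F)cc(F)c1`. Its ketene carbon is C7, doubly bonded to both O2 and C3. C3 carries one hydrogen and is joined to C1, the ketone carbon with O6 as its oxygen. What else sits on C1? A phenyl ring with fluorine at both meta positions. The partner, `C[C:9](=[O:8])C(F)(F)F`, is a ketone: C9 is its carbonyl carbon, O8 is its oxygen, and C9 carries a methyl group and a trifluoromethyl group.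

And what do you have on the right? One molecule, `C[C@:9]1(C(F)(F)F)[O:8][C:7](=[O:2])[CH:3]=[C:1](c2cc(F)cc(F)c2)[O:6]1`. Its six-membered ring runs through O6, C1, C3, C7, O8 and C9, and you can see that both ring oxygens are attached to C9. C7 is the carbonyl carbon of a cyclic ester, bearing O2 and O8. C9 is a stereocentre, with O6, O8, the methyl group and the trifluoromethyl group as its four substituents, and the product is drawn as a single enantiomer.

The comparison is of electronic energies in the gas phase; both levels are run on one set of geometries, from B3LYP-D3(BJ)/def2-SVP; each reaction energy is taken between the separate, relaxed molecules of the two sides.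

At M06-2X/def2-TZVP this step's reaction energy is -32.1 kcal/mol; at ωB97M-V/def2-TZVP it is -30.3 kcal/mol, a shift of +1.8 kcal/mol.

Over 473 counted steps of this class, the shift has a median of +1.9 kcal/mol, eight of ten from +1.2 kcal/mol to +2.5 kcal/mol; this step, one of those counted, lies inside that span.

Given a further step of the class, add 1.9 kcal/mol to its reaction energy at M06-2X/def2-TZVP to estimate the one at ωB97M-V/def2-TZVP, usually to within 0.7 kcal/mol, as far as that span reaches from the median; the margin is on the shift between the two levels alone, not on how accurate either level is.

For this step the rule yields -32.1 kcal/mol plus 1.9 kcal/mol, that is -30.2 kcal/mol, against -30.3 kcal/mol at ωB97M-V/def2-TZVP, a gap of 0.1 kcal/mol, inside the margin.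

How often such an estimate holds was counted on some computed cases of the class; for further cases it may hold less often.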